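In `CC(C)(C)[CH:7]=[C:9]=O.CC(Cl)=[C:3]=[O:4]>>C/C(Cl)=[C:3]1/[C@H:7](C(C)(C)C)[C:9](=O)[O:4]1`, the new bonds to be made are C7-C3 and C9-O4, and C7-C9 and C3-O4 each drops to a single bond.

The step drawn here, read from left to right, is a [2+2] cycloaddition of two ketenes to a 4-alkylidene beta-lactone (the diketene type).

What are the two molecules? The one on the left, `CC(C)(C)[CH:7]=[C:9]=O`, is a ketene whose C7 carries a hydrogen atom and a tert-butyl group. C7 is double-bonded to C9, and C9 is double-bonded to an unlabelled oxygen atom. Its partner, `CC(Cl)=[C:3]=[O:4]`, is also a ketene. Its C3 is double-bonded to O4 on one side, and on the other side to a carbon that carries a chlorine atom and a methyl group.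

Which atoms of each molecule take part? Count them and you get four, two from each molecule. On the tert-butyl ketene you have C7 and C9, the two carbons of its carbon-carbon double bond. On the chlorine-bearing ketene you have C3 and O4, the carbon and the oxygen of its carbonyl group. Each new bond links one molecule to the other: C7-C3 joins carbon to carbon, and C9-O4 joins carbon to oxygen.

What do you find in the product, `C/C(Cl)=[C:3]1\[O:4][C:9](=O)[C@H:7]1C(C)(C)C`? There is a new four-membered ring of C3, C7, C9 and O4. C3 now bears a double bond outside the ring, to the carbon with the chlorine atom and the methyl group. C7 bears its hydrogen atom and its tert-butyl group, and is drawn as a stereocentre. C9 bears a carbonyl oxygen atom as well as the ring oxygen O4.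

Electronic energies in the gas phase, barriers from the separated molecules; both levels on geometries from B3LYP-D3(BJ)/def2-SVP.

+3.6 kcal/mol: by so much this step's barrier moves from B3LYP-D3(BJ)/def2-SVP, 13.5 kcal/mol, to B3LYP-D3(BJ)/def2-TZVP, 17.1 kcal/mol.

For that change the class's median is +2.5 kcal/mol over 266 steps computed alike; eight of ten lie between +1.2 kcal/mol and +3.4 kcal/mol; this step lies over the upper end of that span.

The barrier at B3LYP-D3(BJ)/def2-SVP with the class's median added came within 1.3 kcal/mol of the barrier at B3LYP-D3(BJ)/def2-TZVP in eight of ten or more of these steps: allow for as much on a next step of the class.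

Tried on this step: 16.0 kcal/mol expected, 17.1 kcal/mol found at B3LYP-D3(BJ)/def2-TZVP: off by 1.1 kcal/mol, inside the allowance.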